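`c1cc([C@H:2]2[N:6]=[CH:3][CH2:4]2)ccn1`

Which bonds change in this step, and how high is its barrier?

The bonds to be made and broken lie among C2, C3, C4 and N6 in this reaction: `c1cc([C@H:2]2[N:6]=[CH:3][CH2:4]2)ccn1>>c1cc(/[CH:2]=[N:6]\[CH:3]=[CH2:4])ccn1`. The step drawn here, read from left to right, is a four-electron ring opening of a 1-azetine.

Start with the reactant, `[CH:3]1=[N:6][C@H:2](c2ccncc2)[CH2:4]1`. Its four-membered ring runs from C2 to N6, on to C3, on to C4 and back to C2. N6 and C3 share the one double bond of that ring, and the other three ring bonds are single. N6 carries no hydrogen and no substituent. C3 carries one hydrogen, and C4 is a methylene carbon with two. C2 is the stereocentre of the drawn molecule: besides N6 and C4 it bears one hydrogen and a pyridine ring, attached through the ring carbon opposite the pyridine nitrogen.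

One bond has to break, and that is C2-C4. No bond forms between atoms that were unconnected. The other three changes stay on bonds that already exist. C3-N6 drops to a single bond. N6-C2 rises to a double bond. C3-C4 rises to a double bond. Every hydrogen stays on its carbon, and the pyridine ring stays on C2 with its own bonds untouched.

The product, `[CH2:4]=[CH:3]/[N:6]=[CH:2]\c1ccncc1`, is an open chain in which these two new double bonds are linked through the single bond at N6. C4 is now a methylene end, and as drawn the pyridine ring and C3 stand cis across the double bond between C2 and N6.

On geometries from B3LYP-D3(BJ)/def2-SVP throughout: electronic energies in the gas phase, with barriers from the reactant at its lowest located minimum. The barrier of this step: 34.3 kcal/mol at B3LYP-D3(BJ)/def2-SVP; 32.9 kcal/mol at B3LYP-D3(BJ)/def2-TZVP; the move, -1.4 kcal/mol. Of its class 328 steps are computed alike: for them that move has a median of -1.3 kcal/mol, and eight of ten lie between -1.7 kcal/mol and -0.7 kcal/mol: this step lies inside that span. In eight of ten or more of these steps the class's median, added to the barrier at B3LYP-D3(BJ)/def2-SVP, gave the barrier at B3LYP-D3(BJ)/def2-TZVP to within 0.6 kcal/mol: on a next step of the class computed alike allow for that much. This step's own sum, 33.0 kcal/mol, misses its barrier at B3LYP-D3(BJ)/def2-TZVP by 0.1 kcal/mol: within the allowance.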